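Start with the atoms that must bond. In the first molecule, `COC(=O)[N-:3]/[N+:5](C)=[N:1]/C`, N3 carries the ester group and a formal negative charge, N5 carries a methyl group and a formal positive charge, and N1, at the other end of the chain, carries a methyl group. In the second molecule, `C1CC1[C:9]#[CH:4]`, C9 carries the cyclopropyl ring and C4 carries a hydrogen. The step as drawn is `COC(=O)[N-:3]/[N+:5](C)=[N:1]/C.C1CC1[C:9]#[CH:4]>>COC(=O)[N:3]1[N:5](C)[N:1](C)[CH:4]=[C:9]1C1CC1`

As drawn, from left to right, this step is a 1,3-dipolar cycloaddition of an azimine to an alkyne.

Which bonds change in the drawing? N1-C4 and N3-C9 form, and a ring of five atoms closes in the product. N1-N5 drops to a single bond. C4-C9 is drawn triple on the left and double on the right.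

At the saddle point the reacting atoms form a ring of five atoms. That saddle point and the minima on both sides were optimised at B3LYP-D3(BJ)/def2-SVP, and every other level here is a single point on those geometries. How high is the barrier at the geometry's own level, and how far does the number differ at the others?

Unless something else is named, an energy here is an electronic energy at B3LYP-D3(BJ)/def2-SVP in the gas phase, and a barrier is counted from the separated molecules. The calculation assigns the step a barrier of 5.9 kcal/mol in electronic energy above the separated molecules at B3LYP-D3(BJ)/def2-SVP in the gas phase. With it goes a reaction energy in electronic energy between the separate, relaxed molecules of the two sides at B3LYP-D3(BJ)/def2-SVP in the gas phase that comes to -64.1 kcal/mol.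

What does B3LYP-D3(BJ)/def2-TZVP give for this step? On those geometries the step has a barrier of 11.1 kcal/mol in electronic energy above the separated molecules at B3LYP-D3(BJ)/def2-TZVP//B3LYP-D3(BJ)/def2-SVP in the gas phase. Beside it stands a reaction energy in electronic energy between the separate, relaxed molecules of the two sides at B3LYP-D3(BJ)/def2-TZVP//B3LYP-D3(BJ)/def2-SVP in the gas phase that comes to -54.2 kcal/mol. Going from B3LYP-D3(BJ)/def2-SVP to B3LYP-D3(BJ)/def2-TZVP//B3LYP-D3(BJ)/def2-SVP, in electronic energy in the gas phase, raises the barrier, counted from the separated molecules, by 5.2 kcal/mol.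

What of B3LYP/6-31G(d)? Here the step shows a barrier of 13.1 kcal/mol in electronic energy above the separated molecules at B3LYP/6-31G(d)//B3LYP-D3(BJ)/def2-SVP in the gas phase. Its companion is a reaction energy in electronic energy between the separate, relaxed molecules of the two sides at B3LYP/6-31G(d)//B3LYP-D3(BJ)/def2-SVP in the gas phase that comes to -55.1 kcal/mol. Going from B3LYP-D3(BJ)/def2-SVP to B3LYP/6-31G(d)//B3LYP-D3(BJ)/def2-SVP, in electronic energy in the gas phase, raises the barrier, counted from the separated molecules, by 7.3 kcal/mol.

The next two levels share one functional and differ in basis set. What does M06-2X/6-311+G(d,p) give? The computed step has a barrier of 10.3 kcal/mol in electronic energy above the separated molecules at M06-2X/6-311+G(d,p)//B3LYP-D3(BJ)/def2-SVP in the gas phase. Next to it comes a reaction energy in electronic energy between the separate, relaxed molecules of the two sides at M06-2X/6-311+G(d,p)//B3LYP-D3(BJ)/def2-SVP in the gas phase that comes to -62.9 kcal/mol. Going from B3LYP-D3(BJ)/def2-SVP to M06-2X/6-311+G(d,p)//B3LYP-D3(BJ)/def2-SVP, in electronic energy in the gas phase, raises the barrier, counted from the separated molecules, by 4.4 kcal/mol.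

And M06-2X/def2-TZVP? On the same geometries the step has a barrier of 12.5 kcal/mol in electronic energy above the separated molecules at M06-2X/def2-TZVP//B3LYP-D3(BJ)/def2-SVP in the gas phase. With it goes a reaction energy in electronic energy between the separate, relaxed molecules of the two sides at M06-2X/def2-TZVP//B3LYP-D3(BJ)/def2-SVP in the gas phase that comes to -60.7 kcal/mol. Going from B3LYP-D3(BJ)/def2-SVP to M06-2X/def2-TZVP//B3LYP-D3(BJ)/def2-SVP, in electronic energy in the gas phase, raises the barrier, counted from the separated molecules, by 6.6 kcal/mol.

One level remains, ωB97M-V/def2-TZVP. What does it give? The step now shows a barrier of 11.9 kcal/mol in electronic energy above the separated molecules at ωB97M-V/def2-TZVP//B3LYP-D3(BJ)/def2-SVP in the gas phase. Beside it stands a reaction energy in electronic energy between the separate, relaxed molecules of the two sides at ωB97M-V/def2-TZVP//B3LYP-D3(BJ)/def2-SVP in the gas phase that comes to -62.6 kcal/mol. Going from B3LYP-D3(BJ)/def2-SVP to ωB97M-V/def2-TZVP//B3LYP-D3(BJ)/def2-SVP, in electronic energy in the gas phase, raises the barrier, counted from the separated molecules, by 6.1 kcal/mol.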